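The step to be read is this: `c1ccc(OC[C:6](c2nccs2)=[O:7])cc1.[IrH+:3]<-1<-2<-3<-4<-5([N:4](CC[NH2:1]5)S(=O)(C)=O)<-[c]5([c]1(C)[c]2(C)[c]3(C)[c-]54C)C>>c1ccc(OC[C@@H:6](c2nccs2)[OH:7])cc1.[Ir+:3]<-1<-2<-3<-45([N:4](S(=O)(C)=O)CC[NH:1]5)<-[c]5([c]1([c]2([c-]4([c]53C)C)C)C)C`. Behind the energies and structures stands a neural network potential, OrbMol v2. Take the first partner from its far end, the benzene ring, where an ether oxygen leads to a methylene carbon and then to C6, the carbonyl carbon. C6 holds O7 and a thiazole ring, joined through the ring carbon between nitrogen and sulfur. From this ketone the walk passes to the second partner and reaches Ir3, which carries H3. At the start Ir3 bears pentamethylcyclopentadienyl and a mesylated ethylenediamine. N1 of that diamine carries H1 and one further hydrogen, and N4 carries the methanesulfonyl group. The charges drawn on the metal and on its ring cancel, and the complex is neutral. At the start and at the end the two drawn molecules lie together as one complex. The end structure is a secondary alcohol, with its configuration drawn at C6, beside an iridium complex that keeps the same ring and the same diamine. By the drawing, C6-H3 and O7-H1 form while Ir3-H3 and N1-H1 break. What happens here is a transfer of two hydrogens, one from iridium and one from nitrogen, to a carbonyl group. The drawing leaves several matters open. How far has H3 travelled at the top, and has H1 left N1? What happens to O7-C6 along the way? How do the metal's holds on N1 and N4 respond? Take the metal side first. Ir3-H3 goes from 1.59 Å at the outset to 1.90 Å at the top. At the outset N1-H1 is 1.02 Å, at the top 1.10 Å. On the carbonyl side, the new bonds come next. At the top C6-H3 is 1.22 Å, at the finish 1.09 Å, and O7-H1 is 0.98 Å at the finish. The angle Ir3-H3-C6 is 153° at the top. At the saddle point the hydride lies nearer to carbon than to the metal but still bridges both, and the proton is on the move. No length is given for O7-H1 at the saddle, where the method is less sure. O7-C6 runs from 1.21 Å at the outset to 1.31 Å at the top and to 1.41 Å at the finish. At the top Ir3-N1 measures 2.11 Å; it is 2.15 Å at the outset and 2.00 Å at the finish. At the outset Ir3-N4 is 2.13 Å, at the top 2.08 Å, at the finish 2.01 Å. OrbMol v2 imitates ωB97M-V/def2-TZVPD, and a small network trained at that level on like steps corrected the electronic energies. What does the passage cost, and where does the end lie against the start? Gas-phase electronic energy is meant, counted from the first minimum. The step takes a climb of 16.6 kcal/mol to the saddle point. The start is one located arrangement of the partners, in one conformer, which need not be the lowest. The end lies 1.3 kcal/mol above the start. Zero-point energy is not part of the electronic energies, while a hydrogen moves in this step.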